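The forecaster thought first of what the ring would have to give up.

The step as drawn is `FC(F)[n:4]1[n:5][cH:6][n:2][n:3]1>>FC(F)[N-:4][N+:5]#[CH:6].[N:2]#[N:3]`. As drawn, from left to right, this step is a loss of dinitrogen from a 2-substituted tetrazole to a nitrile imine.

What can be read off the structures? The ring has five atoms, N4, N5, C6, N2 and N3. Four of them are nitrogen and one is carbon. The difluoromethyl group stands on N4, and C6 carries one hydrogen and no other group. Two ring bonds break, C6-N2 and N4-N3. N2 and N3 depart as dinitrogen, while N4, N5 and C6 stay joined in an open chain. In that chain as drawn, N4 bears a formal negative charge, N5 bears a formal positive charge, and a triple bond joins N5 to C6.

How high should the climb be? The forecaster reasoned that the stabilisation of the intact ring would have to be surrendered. It thought the difluoromethyl group could stabilise the charge on N4 only somewhat. It assumed that the group would act by induction alone and would offer no conjugative delocalisation. It judged that the lone hydrogen on C6 would add nothing either. The forecaster concluded that the open chain would be a poorly stabilised dipole, and that this should show in the barrier.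

Which bond should stretch the further? The forecaster judged N4-N3 to be the weaker of the two bonds being cleaved. It expected both bonds to lengthen substantially beyond their ring values. It thought the dinitrogen unit would tighten in the process. It expected N4-N3 to be the longer of the two at the transition state.

What should the transition state look like? The forecaster pictured neither fragment as fully formed at that point, with the dinitrogen still unfinished. It reasoned that the electronic reorganisation would be incomplete there. It judged the transition state to be central.

The energy comes next. Unless something else is named, an energy here is a free energy (harmonic, 1 atm) at M06-2X/def2-TZVP on geometries from B3LYP-D3(BJ)/def2-SVP in the gas phase and a barrier is counted from the reactant at its lowest located minimum. For this loss of dinitrogen, the calculation arrives at a barrier that comes to 37.9 kcal/mol in free energy (harmonic, 1 atm) above the reactant at its lowest located minimum at M06-2X/def2-TZVP//B3LYP-D3(BJ)/def2-SVP in the gas phase. The blind forecast of 41.0 kcal/mol for the barrier in free energy (harmonic, 1 atm) above the reactant at its lowest located minimum at M06-2X/def2-TZVP//B3LYP-D3(BJ)/def2-SVP in the gas phase lies 3.1 kcal/mol over the calculated value. Across the whole step the computed profile has a -3.3 kcal/mol reaction energy in free energy (harmonic, 1 atm) between the separate, relaxed molecules of the two sides at M06-2X/def2-TZVP//B3LYP-D3(BJ)/def2-SVP in the gas phase.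

How long are the breaking bonds at the saddle point? On the carbon side, the optimised path shows C6-N2 measuring 1.36 Å at the reactant end of the path, then C6-N2 measuring 1.77 Å at the transition state. The forecast of 1.88 Å for C6-N2 is 0.11 Å longer than the calculated value and counts as a hit.

At the substituted nitrogen, the computed structures give N4-N3 measuring 1.34 Å at the reactant end of the path, then N4-N3 measuring 2.25 Å at the transition state. The forecast of 2.02 Å for N4-N3 is 0.23 Å shorter than the calculated value.

How far has the bonding itself moved? By bond order is meant the Wiberg bond order in the IAO basis, by charge the IAO charge, at B3LYP-D3(BJ)/def2-SVP. The saddle point carries a C6-N2 bond order of 0.54 at the transition state and an N4-N3 bond order of 0.28. In the two fragments the same point shows a C6-N5 bond order of 1.96 and an N3-N2 bond order of 2.57. C6-N2 stands at 60% of its change in bond order, and N4-N3 stands at 78% of its change in bond order. The path runs in two stages through a single transition state, with no minimum between them. On average the two breaking bonds stand at 69% of their change in bond order at the transition state, with a synchronicity of 0.87 at the transition state. The blind forecast that the transition state would be central does not hold: this is a late transition state.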